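Start with what the drawings show. The ethyl member runs as `CC[CH:4]=[N+:5]=[N-:1].CN(C)C(=O)C[C:2]#[CH:3]>>CC[C@H:4]1[N:5]=[N:1][CH:3]=[C:2]1CC(=O)N(C)C`, and the hydrogen member runs as `[CH2:4]=[N+:5]=[N-:1].CN(C)C(=O)C[C:2]#[CH:3]>>CN(C)C(=O)C[C:2]1=[CH:3][N:1]=[N:5][CH2:4]1`. Both use the alkyne `[CH:3]#[C:2]CC(=O)N(C)C`, with a terminal C3 and an internal C2, and C2 carries a methylene that leads on to the dimethylamide group. The diazo compound is `CC[CH:4]=[N+:5]=[N-:1]` in the ethyl member and `[CH2:4]=[N+:5]=[N-:1]` in the hydrogen member. The one change sits on C4, an atom that takes on a new bond: C4 has two hydrogens in one member, and one hydrogen plus the ethyl group in the other. C4-C2 forms, N1-C3 forms, C2-C3 drops from a triple to a double bond, and C4-N5 drops to a single bond. Each end of the new carbon-carbon bond therefore has a carbon substituent in the ethyl member.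

From the structures alone, two effects would compete. The forecaster reasoned that the ethyl group would raise the dipole's highest occupied orbital and that this should ease the addition slightly. The forecaster assumed a small orbital gain from an alkyne without strong activation. The forecaster argued that the ethyl group and the side chain on C2 would sit close together on the forming ring, and it thought this penalty should outweigh the orbital gain. The forecaster concluded that the hydrogen member would have the lower barrier, and it expected the ethyl member to sit above it by a definite gap.

Unless something else is named, an energy here is an electronic energy at ωB97M-V/def2-TZVP on geometries from B3LYP-D3(BJ)/def2-SVP in the gas phase and a barrier is counted from the separated molecules. On the ordering of the two barriers, the blind forecast that the hydrogen member would have the lower barrier does not hold: the barrier in electronic energy above the separated molecules at ωB97M-V/def2-TZVP//B3LYP-D3(BJ)/def2-SVP in the gas phase for the hydrogen member, 15.2 kcal/mol, is higher than that for the ethyl member, 13.6 kcal/mol. The blind forecast of 2.0 kcal/mol for the gap by which the hydrogen member would lie below the other, both barriers taken in electronic energy above the separated molecules at ωB97M-V/def2-TZVP//B3LYP-D3(BJ)/def2-SVP in the gas phase, came out 3.6 kcal/mol too large. Swapping hydrogen for ethyl on C4, the barrier in electronic energy above the separated molecules at ωB97M-V/def2-TZVP//B3LYP-D3(BJ)/def2-SVP in the gas phase of the ethyl member lies 1.6 kcal/mol below that of the hydrogen member.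

Now the two transition states, side by side. Charges are IAO charges and bond orders are Wiberg bond orders in the IAO basis, at B3LYP-D3(BJ)/def2-SVP. Begin at the atom that carries the change: the charge on C4 at the transition state of the ethyl member, -0.13 e, is more positive than that at the transition state of the hydrogen member, -0.29 e. Then the two new bonds, C4-C2 and N1-C3, and the ring atoms around them: the two members are about the same in the mean share of their change in bond order that the two forming bonds have made, the charge on N1, the charge on C2, the charge on C3 and the synchronicity, all at the transition state. Where on the path does the saddle point sit? The transition state is early in both members.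

At the product end, with the five-membered ring closed, the reaction energy in electronic energy between the separate, relaxed molecules of the two sides at ωB97M-V/def2-TZVP//B3LYP-D3(BJ)/def2-SVP in the gas phase for the ethyl member, -60.0 kcal/mol, is lower than that for the hydrogen member, -57.0 kcal/mol. One last look at the barriers: the barrier in electronic energy above the separated molecules at B3LYP-D3(BJ)/def2-SVP in the gas phase for the hydrogen member, 11.4 kcal/mol, is higher than that for the ethyl member, 9.2 kcal/mol.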